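`CO[C:9]([CH:7]=[CH2:2])=[CH2:5].O=C/[CH:1]=[CH:3]/C(F)(F)F`

Before any barrier is quoted, what has to happen to the atoms? Two bonds are made: C2-C3 forms and C5-C1 forms, and no bond is broken outright. Within the diene `[CH2:2]=[CH:7][C:9](=[CH2:5])OC`, C2-C7 drops to a single bond and C9-C5 drops to a single bond, while C7-C9 rises to a double bond. In the partner `O=C/[CH:1]=[CH:3]/C(F)(F)F`, C3-C1 drops to a single bond. The product `CO[C:9]1=[CH:7][CH2:2][C@H:3](C(F)(F)F)[C@@H:1](C=O)[CH2:5]1` holds a ring of six atoms, with the methoxy group on C9, the trifluoromethyl group on C3 and the aldehyde group on C1. At the saddle point the reacting atoms form a ring of six, endo, with the diene s-cis.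

How high is the saddle point? That question cannot be answered until a convention is fixed. For what comes next, barriers are counted from the separated molecules; unless something else is named they are given in electronic energy, in the gas phase, at ωB97M-V/def2-TZVP//B3LYP-D3(BJ)/def2-SVP. Under this convention the calculation finds a barrier of 14.6 kcal/mol in electronic energy above the separated molecules at ωB97M-V/def2-TZVP//B3LYP-D3(BJ)/def2-SVP in the gas phase.

Is that the barrier? It is one of them. What do the vibrations at rest contribute? With them included the result is a barrier of 16.3 kcal/mol in electronic energy with zero-point energy above the separated molecules at ωB97M-V/def2-TZVP//B3LYP-D3(BJ)/def2-SVP in the gas phase. What does the thermal content do? The computed answer is a barrier of 15.5 kcal/mol in enthalpy above the separated molecules at ωB97M-V/def2-TZVP//B3LYP-D3(BJ)/def2-SVP in the gas phase.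

Which quantity enters a rate expression? The free energy of activation is the free energy of the saddle point counted from that of the place where the count begins. The harmonic treatment leads to a barrier of 30.4 kcal/mol in free energy (harmonic, 1 atm) above the separated molecules at ωB97M-V/def2-TZVP//B3LYP-D3(BJ)/def2-SVP in the gas phase. Do the softest vibrations deserve harmonic treatment? Handled the other way, the same saddle point shows a barrier of 30.9 kcal/mol in free energy (low modes after Grimme, 1 atm) above the separated molecules at ωB97M-V/def2-TZVP//B3LYP-D3(BJ)/def2-SVP in the gas phase. And which standard state is meant? With the other one chosen, the outcome is a barrier of 29.0 kcal/mol in free energy (low modes after Grimme, 1 M) above the separated molecules at ωB97M-V/def2-TZVP//B3LYP-D3(BJ)/def2-SVP in the gas phase.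

One question is left: from where is the count taken? The two molecules can meet and form a complex ahead of the saddle point, and that complex is a second starting point. Counted from it, the step has a barrier of 12.6 kcal/mol in electronic energy above the complex of the two partners at ωB97M-V/def2-TZVP//B3LYP-D3(BJ)/def2-SVP in the gas phase. In free energy the same zero yields a barrier of 15.5 kcal/mol in free energy (low modes after Grimme, 1 M) above the complex of the two partners at ωB97M-V/def2-TZVP//B3LYP-D3(BJ)/def2-SVP in the gas phase.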